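`N[C:4](=[CH2:1])[C:3]1(N)C[CH:9]1[CH3:6]`

An amino group sits on C4 and another on C3, two bonded carbons, in `N[C:4](=[CH2:1])[C:3]1(N)C[CH:9]1[CH3:6]>>N/[C:4]([CH3:1])=[C:3](/N)C[CH:9]=[CH2:6]`. A carbon-hydrogen bond forms, a carbon-carbon bond breaks, a carbon-hydrogen bond breaks, two carbon-carbon single bonds become double bonds and a carbon-carbon double bond becomes a single bond: this pattern the step shares with the other members of its class, steps that start from one molecule, all from two public data sets, all recomputed at one level. In the steps of one class the same bonds change and the same ones share an atom; the members have at most 10 non-hydrogen atoms.

What is the reactant? It is a three-membered carbon ring with one unlabelled methylene. The ring atom C3 bears its amino group and C4, and C4 carries C1, a methylene end, by a double bond. The ring atom C9 bears one hydrogen and a methyl group, C6.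

Which bonds change? H6 is one of the hydrogens of that methyl group. The C6-H6 bond breaks and the C1-H6 bond forms. C3-C9 breaks, and the three-membered ring is gone. C9-C6 rises to a double bond, C3-C4 rises to a double bond, and C1-C4 drops to a single bond. At the saddle point the reacting atoms form a ring of six atoms.

What is new in the product? It is an open chain with two new double bonds. One is C3-C4, with an amino group on each carbon and C1 as a new methyl group on C4. The other is C9-C6, a vinyl end tied to C3 through the former ring methylene.

Measured from the minimum at the reactant end of the path, the two barriers share one level, B3LYP-D3(BJ)/def2-SVP in the gas phase, which also gave geometries and harmonic frequencies; in this class one molecule passes through the saddle point. No vibration is ever at rest; what all of them keep at absolute zero is the zero-point energy, and its change enters the barrier. With zero-point energy the barrier of this step reads 43.5 kcal/mol, in electronic energy 47.5 kcal/mol: they differ by the correction, -4.0 kcal/mol. The class is counted over 41 steps: their median correction is -4.3 kcal/mol, and four in five of them fall between -5.2 kcal/mol and -3.6 kcal/mol; the step told here lies inside that range. A margin of 0.9 kcal/mol around the electronic barrier less 4.3 kcal/mol took in at least four in five of these steps: keep it for a further step. What the median correction gives here, 43.2 kcal/mol, misses the computed 43.5 kcal/mol by 0.3 kcal/mol: inside the margin. With the geometries unchanged, a better level, ωB97M-V/def2-TZVP, gives this step an electronic barrier of 55.5 kcal/mol.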